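`c1c(CNc2cc[c:5]([c:3]([NH2:8])c2)[NH:4][C:7]([CH:6]2CC2)=[O:2])ccc(c1)C(F)(F)F`

The part that moves is the amide link on the central ring, and the axis is C7-N4 in this molecule: `c1c(CNc2cc[c:5]([c:3]([NH2:8])c2)[NH:4][C:7]([CH:6]2CC2)=[O:2])ccc(c1)C(F)(F)F`

The step is a turn around the bond from carbon to nitrogen in an N-aryl amide. C7 carries O2 and the cyclopropyl ring, while N4 holds H4 and the ring carbon C5. Beside C5 sits C3, whose amino group carries H8. Across the ring from C5, a nitrogen leads through a methylene group to a further benzene ring bearing a trifluoromethyl group, and that arm is a bystander here. The energies and coordinates stem from OrbMol v2, a neural network potential. Now fix the two ends in your mind. At the outset H4 stands on the side of O2, and at the finish C5 does. You asked it in one line: how high is the barrier for this turn? Start with a forecast made blind.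

The forecaster, given only the drawing and the motion, began with the two ends. It read the start as the strained cis form of a secondary amide, with C5 beside the cyclopropyl ring, and the end as the usual trans form, where the amino group on C3 could lend H8 to O2 in a weak hydrogen bond. It therefore placed the end well below the start and reasoned that a climb from the upper well had to be shorter than one from the trans form. It judged that the aryl group drew on the nitrogen lone pair and the cyclopropyl group donated into the carbonyl, both weakening the partial double bond, while the electron-rich ring offset this slightly. At the saddle point it pictured N4 pyramidalising, its lone pair leaving the carbonyl, and the axis stretching toward a single-bond length. It allowed that the aryl group might keep some delocalisation and the amino group might offer a small contact, but it thought neither changed the picture much.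

Here is the calculation. The zero is the starting form, in gas-phase electronic energy. It gives a 15.6 kcal/mol barrier. The path was followed from one starting conformer. On the barrier the forecaster named 13.5 kcal/mol, which is 2.1 kcal/mol too low. Now compare the two ends. The end lies at -0.6 kcal/mol against the start, which counts as level. With this potential and these conformers, the two ends lie closer in energy than the forecaster expected. Just one of the two ways over the top was followed.

Next, walk through the shape of the turn, starting with the atoms around the axis. At the top H4 and C5 straddle the carbonyl plane and lean toward O2. Two torsions trace the swing. The torsion O2-C7-N4-H4 is about 0° at the outset, 65° at the top and about 180° at the finish, and at the outset the torsion O2-C7-N4-C5 is about 180°, at the top -57°, at the finish about -5°. Then look at N4 itself. The angle sum at N4 is 360° at the outset, about 330° at the top and 360° at the finish. The bond that carries the turn comes next. At the top C7-N4 stands at 1.44 Å; it is 1.37 Å at the outset and 1.36 Å at the finish. The forecast of 1.43 Å for the axis at the saddle point ended up 0.01 Å too short. Two bonds at C7 complete that corner. C7-O2 is 1.21 Å at the top, against 1.22 Å at the outset and 1.22 Å at the finish, and C7-C6 goes from 1.49 Å at the outset to 1.48 Å at the top and to 1.49 Å at the finish. The central ring and its amino group finish the tour. The tilt about C5-N4, counted from flat, reads about 80° at the top, against about 85° at the outset and about 55° at the finish. The distance H8···O2 goes from 3.4 Å through 2.1 Å at the top to 2.0 Å. The potential mimics ωB97M-V with def2-TZVPD.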